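The bond to be made in `C[Si](C)(C)Oc1cccc[c:6]1[N+:2]#[C-:3]>>C[Si](C)(C)Oc1cccc[c:6]1[C:3]#[N:2]` is C6-C3, and the bond to be broken is C6-N2. As drawn, from left to right, this step is a rearrangement of an isocyanide to a nitrile. The reactant is a benzene ring that bears two substituents on adjacent ring carbons: an isocyano group on C6 and, on its neighbour, a trimethylsilyloxy group joined to the ring through oxygen. The product is the isomeric benzonitrile, with a cyano group on C6. In the reactant the ring-bound atom of the two-atom group is N2, which carries a formal positive charge, and the terminal atom is C3, which carries a formal negative charge. In the product the ring-bound atom is C3 and the terminal atom is N2, and the drawing gives neither of them a formal charge. C3 carries no hydrogen and no substituent in the reactant, and N2 carries none in the product. The trimethylsilyloxy group stands ortho to the reacting ring carbon. C6 is the one atom common to both bonds, a ring carbon that exchanges nitrogen for carbon as its partner outside the ring. The class is one in which one molecule becomes another; the geometries, the harmonic frequencies and the energies all come from one level, B3LYP-D3(BJ)/def2-SVP in the gas phase; for both reaction energies the reactant side's energy is taken off the product side's: a difference between the reactant and the product, each at its lowest located minimum; free energies are for ideal gases at 298.15 K, each species at 1 atm. This step's reaction energy: -20.4 kcal/mol in electronic energy, -19.8 kcal/mol in free energy; the correction is +0.6 kcal/mol. +0.2 kcal/mol is the entropy term by itself: with the count of molecules unchanged, translation carries over and rotation nearly so; zero-point energy and thermal enthalpy make up the other +0.4 kcal/mol of the correction. For the 14,077 computed steps of whatever class in which one molecule becomes another, the largest with 26 non-hydrogen atoms, the corrections centre on a median of 0.0 kcal/mol, with four in five between -1.7 kcal/mol and +2.8 kcal/mol; for a step whose class is not counted, that gives: the electronic reaction energy as it stands, margin 2.8 kcal/mol. The 192 steps counted for this class have their median correction at +0.4 kcal/mol, and four in five of the corrections lie between +0.1 kcal/mol and +0.5 kcal/mol; this step's own correction lies over that range. The finer rule puts the reaction energy in free energy of a further step of the class at its electronic reaction energy plus 0.4 kcal/mol, margin 0.3 kcal/mol, that range's farthest reach from its median; a margin here is on the correction alone, not on the reaction energy's own accuracy. Worked on this step, the rule by the count of molecules keeps -20.4 kcal/mol; computed: -19.8 kcal/mol; 0.6 kcal/mol apart, inside the count's margin of 2.8 kcal/mol. With the class known, -20.4 kcal/mol plus 0.4 kcal/mol comes to -20.0 kcal/mol, which leaves 0.2 kcal/mol to the computed -19.8 kcal/mol, inside the class's margin of 0.3 kcal/mol; of the two the class's rule lands nearer; since the class's margin is the longer side of the class's range, a step beyond the end nearer the median can still lie inside that margin.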